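The groups around the reacting atoms can be read straight off the drawing: `COc1ccc(-c2noc([C:7]([C@H](O)c3ccccc3[N+](=O)[O-])=[CH2:8])n2)cc1.F[C:4](F)F>>COc1ccc(-c2noc([C:7]([C@H](O)c3ccccc3[N+](=O)[O-])[CH2:8][C:4](F)(F)F)n2)cc1`. C8 is a methylene end with two hydrogens, double-bonded to C7. C7 carries two groups. One is a five-membered ring holding two nitrogens and an oxygen, and that ring bears a methoxyphenyl group. The other is a carbon with a hydroxyl group and a nitrophenyl ring on it. C4 is the carbon of the trifluoromethyl radical, with three fluorines attached. Reading across the arrow, C8-C4 forms. C8-C7 drops to a single bond. In the product, C7 carries the odd electron. The drawing shows an addition of a carbon radical to the methylene end of a vinyl arene.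

Several things stay open from the drawing alone. How close are C8 and C4 at the transition state? How much has C8-C7 stretched there? The optimised structure has C8-C4 at 2.43 Å at the transition state and C8-C7 at 1.34 Å at the transition state. What do the two sides of the step look like beside that? The calculation has C8-C7 at 1.33 Å at the reactant end of the path, and C8-C7 at 1.49 Å at the product end of the path. Beside it stands C8-C4 at 1.52 Å at the product end of the path.

How high is the climb, then, and what does the step give back? For the energies, the zero is the complex of the two partners, the scale gas-phase electronic energy, where nothing else is named. The source of geometries and energies is the neural network potential OrbMol v2. The climb comes out as a barrier that comes to 2.0 kcal/mol. The step as a whole carries a reaction energy of -41.7 kcal/mol between the minima at the two ends of the path. Only one starting conformer was followed. The potential was trained to reproduce ωB97M-V/def2-TZVPD.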